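What had to be known here, and by whom? The forecaster could see the structures and the bonds that change, and it could see no number of the calculation. The drawn step is this: `c12[c:1]([O-:9])c(C(NCc3ccc(cc3)F)=O)c(n(C(C)C)c1scn2)=O.[CH3:7][Br:3]>>c1cc(F)ccc1CNC(=O)c1[c:1](c2c(scn2)n(c1=O)C(C)C)[O:9][CH3:7].[Br-:3]`. As drawn, the step is a displacement of halide from an alkyl halide by an aryloxide. In the substrate, O9 is the anionic oxygen on C1, and the neighbouring ring carbon carries an amide side chain. In the bromomethane, C7 carries three hydrogens and Br3. O9-C7 forms and C7-Br3 breaks, and in the products O9 bears the methyl group while bromide stands alone.

From these drawings alone, what should the barrier be? The forecaster reasoned that the anion was far from a hard, localised oxygen centre. It reasoned that the anion was spread from O9 through C1 into the ring carbonyl, the amide carbonyl and the fused thiazole, though it was mistaken about the thiazole, which is only cross-conjugated with the anion. The forecaster thought that methylation would give up some of this delocalisation, and it expected little driving force. It reasoned that gathering the spread anion onto a departing bromide would cost energy. The forecaster concluded that such a weak, stabilised nucleophile should face a barrier above that of a small reactive anion.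

What about the two changing bonds at the saddle point? The forecaster expected a poor nucleophile to need a clearly stretched C7-Br3 there. It thought that O9-C7 would remain long there.

Those expectations need a calculation to test them. A neural network potential named OrbMol v2 supplied both energies and geometries. Gas-phase electronic energy is meant, counted from the two partners' complex, if nothing else is said.

How high does the barrier lie? The calculation arrives at a barrier of 20.4 kcal/mol. The blind guess of 21.0 kcal/mol for the barrier proved 0.6 kcal/mol too high. One initial conformer stands behind the barrier.

How straight is the line through the three reacting atoms? The optimised structure shows O9-C7-Br3 at 176° at the transition state. GFN2-xTB yielded both the charges and the Wiberg bond orders. How far have the two bonds changed in that measure? Two values answer it: an O9-C7 bond order of 0.44 at the saddle and a C7-Br3 bond order of 0.45. Beside them stands a C1-O9 bond order of 1.33.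

Lengths can be set next to these values. Take the forming bond. The computed structures give an O9-C7 length of 1.43 Å at the product end of the path and O9-C7 measuring 1.88 Å at the transition state. The forecast of 2.00 Å for O9-C7 was 0.12 Å too long.

The breaking bond needs a pair of pictures as well, from the other side of the step. The optimised geometries show a C7-Br3 length of 1.96 Å at the path's start and C7-Br3 measuring 2.53 Å at the saddle point. The guess of 2.38 Å for C7-Br3 ended up 0.15 Å too short. The potential was built to copy ωB97M-V/def2-TZVPD.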